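The drawing comes first: `CC(C)(C)/[C:1]([CH:5]=[CH2:7])=[CH:8]/[CH:4]=[CH:6]\[CH3:3]>>CC(C)(C)[C:1](=[CH:5]/[CH3:7])/[CH:8]=[CH:4]\[CH:6]=[CH2:3]`. The hydrogen H3 stands on C3, a methyl end. The chain runs C3, C6, C4, C8, C1, C5, C7, seven carbons long. C7 is a methylene end sitting on C5, and C5 sits on C1, the carbon that carries the tert-butyl group. As drawn, H3-C3 breaks and H3-C7 forms. C3-C6 rises to a double bond and C6-C4 drops to a single bond; C4-C8 rises to a double bond and C8-C1 drops to a single bond; C1-C5 rises to a double bond and C5-C7 drops to a single bond.

The step drawn here, read from left to right, is a [1,7]-sigmatropic hydrogen shift.

The forecaster pictured the chain curling into a coil so that its two ends could meet. It reasoned that the reactant could reach this coil with no costly isomerization first. It thought the tert-butyl group on C1 would neither help nor hinder much. The forecaster argued that the long chain would make the coil comfortable. From that coil it guessed a height for the barrier. The forecaster judged reactant and product to be alike in their kinds of double bond. It expected the product to gain a little with its methylene end away from the tert-butyl group. It expected a slightly downhill step, close to thermoneutral.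

To put numbers on all this, unless something else is named, an energy here is an electronic energy at ωB97M-V/def2-TZVP on geometries from B3LYP-D3(BJ)/def2-SVP in the gas phase, and a barrier is counted from the reactant at its lowest located minimum. The calculation gives a 28.9 kcal/mol barrier in electronic energy above the reactant at its lowest located minimum at ωB97M-V/def2-TZVP//B3LYP-D3(BJ)/def2-SVP in the gas phase. The blind forecast of 27.0 kcal/mol for the barrier in electronic energy above the reactant at its lowest located minimum at ωB97M-V/def2-TZVP//B3LYP-D3(BJ)/def2-SVP in the gas phase lies 1.9 kcal/mol under the calculated value and counts as a hit.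

With zero-point energy included, the saddle point shows a 26.8 kcal/mol barrier in electronic energy with zero-point energy above the reactant at its lowest located minimum at ωB97M-V/def2-TZVP//B3LYP-D3(BJ)/def2-SVP in the gas phase. Enthalpy gives a 25.7 kcal/mol barrier in enthalpy above the reactant at its lowest located minimum at ωB97M-V/def2-TZVP//B3LYP-D3(BJ)/def2-SVP in the gas phase. Harmonic free energy yields a 28.6 kcal/mol barrier in free energy (harmonic, 1 atm) above the reactant at its lowest located minimum at ωB97M-V/def2-TZVP//B3LYP-D3(BJ)/def2-SVP in the gas phase. With low modes after Grimme, this step shows a 28.3 kcal/mol barrier in free energy (low modes after Grimme, 1 atm) above the reactant at its lowest located minimum at ωB97M-V/def2-TZVP//B3LYP-D3(BJ)/def2-SVP in the gas phase.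

A standard state is the reference concentration or pressure at which each species in a free energy is counted. The harmonic route at the other standard state gives a 28.6 kcal/mol barrier in free energy (harmonic, 1 M) above the reactant at its lowest located minimum at ωB97M-V/def2-TZVP//B3LYP-D3(BJ)/def2-SVP in the gas phase. The Grimme route there gives a 28.3 kcal/mol barrier in free energy (low modes after Grimme, 1 M) above the reactant at its lowest located minimum at ωB97M-V/def2-TZVP//B3LYP-D3(BJ)/def2-SVP in the gas phase.

There is a second place to start the count: the minimum at the reactant end of the path. That start gives a 26.2 kcal/mol barrier in electronic energy above the minimum at the reactant end of the path at ωB97M-V/def2-TZVP//B3LYP-D3(BJ)/def2-SVP in the gas phase.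

Now for where the step leads. The step carries a reaction energy of 0.2 kcal/mol in electronic energy between the minima at the two ends of the path at ωB97M-V/def2-TZVP//B3LYP-D3(BJ)/def2-SVP in the gas phase. The path shows a reaction energy of -0.8 kcal/mol in electronic energy between the minima at the two ends of the path at B3LYP-D3(BJ)/def2-SVP in the gas phase. The two sides show a reaction energy of -1.4 kcal/mol in electronic energy between the separate, relaxed molecules of the two sides at ωB97M-V/def2-TZVP//B3LYP-D3(BJ)/def2-SVP in the gas phase. The blind forecast of -2.0 kcal/mol for the reaction energy in electronic energy between the separate, relaxed molecules of the two sides at ωB97M-V/def2-TZVP//B3LYP-D3(BJ)/def2-SVP in the gas phase lies 0.6 kcal/mol under the calculated value and counts as a hit.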